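Student: In what sequence do the bonds change when these two molecules swap a hydrogen and a carbon group, and how high is the barrier?

Start with the drawings. The first partner is `N[CH2:7][CH:2](O)[OH:1]`. Its carbon C2 carries two hydroxyl groups, one of them being O1 with its hydrogen H1, and C2 is joined to the methylene carbon C7, which bears an amino group. The second partner is `[H]/[N:4]=[CH:5]\N`. Here N4 is doubly bonded to C5, and C5 carries an amino group of its own. The products are `[O:1]=[CH:2]O` and `N[CH2:7][CH:5](N)[NH2:4]`. Comparing the two sides tells you what must happen. C2-C7 breaks and O1-H1 breaks. C7-C5 forms and H1-N4 forms. C2-O1 rises to a double bond, and C5-N4 drops to a single bond. The reacting atoms O1, H1, N4, C5, C7 and C2 form a ring of six atoms at the transition state.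

Someone who saw only these drawings made a forecast, and its reasoning is worth hearing. The forecaster reasoned that a hydrogen could bridge two atoms with ease, whereas a saturated carbon would have to reach toward both of its carbon neighbours at once. It reasoned that the amino groups and the growing carbonyl would help somewhat, but that they would not remove the cost of shifting the carbon group. The barrier was therefore expected to lie above that of a transfer of hydrogen alone. On the sequence, the forecaster thought the hydrogen shift the easy part, so the bond from O1 to H1 should lengthen first, H1 should settle on N4 afterwards, and the carbon migration should finish the change. The forecaster concluded that such a path would run in two stages through one transition state. That transition state was expected to be central between the two ends.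

Now follow the path itself. Two conventions come beforehand: what follows is electronic energy at B3LYP-D3(BJ)/def2-SVP in the gas phase wherever nothing else is named, with each barrier counted from the complex of the two partners, and the bond orders are of Wiberg's kind, in the IAO basis.

Look at the hydrogen between O1 and N4 near the start of the stretch, and at the two bonds of C7: at 25% of the stretch of the path in which the bonds change the electronic energy at B3LYP-D3(BJ)/def2-SVP in the gas phase is 18.3 kcal/mol above the complex of the two partners, with C7-C5 at 2.74 Å (bond order 0.01), H1-N4 at 1.58 Å (0.21), C2-C7 at 1.69 Å (0.92), O1-H1 at 1.02 Å (0.67).

As for the top of the climb, the transition state lies at 62% of the stretch of the path in which the bonds change. The calculation finds there a 55.2 kcal/mol barrier in electronic energy above the complex of the two partners at B3LYP-D3(BJ)/def2-SVP in the gas phase. On the same geometry the second method yields a 62.0 kcal/mol barrier in electronic energy above the complex of the two partners at ωB97M-V/def2-TZVP//B3LYP-D3(BJ)/def2-SVP in the gas phase. Concerning the height, the blind forecast of 40.0 kcal/mol for the barrier in electronic energy above the complex of the two partners at B3LYP-D3(BJ)/def2-SVP in the gas phase lies 15.2 kcal/mol under the calculated value.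

Where on the way does this summit stand? The blind forecast that the transition state would be central does not hold: judged by how far the bond changes have come, the transition state is late.

Next, the two bonds of the hydrogen. The forecast that O1-H1 would change before H1-N4 along the path does not hold: along the path H1-N4 and O1-H1 change together. For the new carbon-carbon bond, along the path C7-C5 lags behind H1-N4.

The blind forecast that the path would run in two stages does not hold: the path has a single stage.

Finally, go to the product end and look at the same four bonds once more, with C7 now beside C5 and H1 beside N4: at 100% of the stretch of the path in which the bonds change the electronic energy at B3LYP-D3(BJ)/def2-SVP in the gas phase is 20.3 kcal/mol above the complex of the two partners, with C7-C5 at 1.72 Å (bond order 0.89), H1-N4 at 1.02 Å (0.88), C2-C7 at 2.72 Å (0.02), O1-H1 at 1.86 Å (0.05).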